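At the reactant end of the path, before any bond has started to change, there are two separate molecules, `Fc1ccccc1C#[N+][S-]` and `C#CC(C)=O`. With the reacting atoms labelled, the whole change as drawn is `Fc1ccccc1[C:8]#[N+:1][S-:5].CC(=O)[C:2]#[CH:6]>>CC(=O)[c:2]1[s:5][n:1][c:8](-c2ccccc2F)[cH:6]1`. As drawn, from left to right, this step is a 1,3-dipolar cycloaddition of a nitrile sulfide to an alkyne.

As a synthetic chemist, I begin by walking along each reactant and noting what stands on the atoms that react. Take the nitrile sulfide `Fc1ccccc1[C:8]#[N+:1][S-:5]` from its outer end. S5 is bonded to N1 alone and carries the formal negative charge. N1 carries the formal positive charge, bears no substituent, and stands between S5 and C8, with a triple bond to C8. C8 holds a benzene ring, and that ring has a fluorine on the carbon right next to the one bonded to C8.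

Now the alkyne `CC(=O)[C:2]#[CH:6]`. C6 is the end carbon of the triple bond and carries one hydrogen. C2 is the other alkyne carbon and holds an acetyl group, which puts a ketone carbonyl directly on the triple bond.

Next, the bonds. Two bonds form, and each joins an end of the three-atom unit C8, N1, S5 to an end of the two-carbon unit C6, C2. C8-C6 forms, linking the carbon with the fluorophenyl group to the carbon with the hydrogen. S5-C2 forms, linking the sulfur to the carbon with the acetyl group. C8-N1 drops to a double bond. C6-C2 drops to a double bond. The nitrogen-sulfur bond stays in place and becomes part of the ring.

The product has a five-membered ring of one sulfur, one nitrogen and three carbons. Nothing leaves: every atom of both reactants ends up in that one molecule. Reading round the ring of `CC(=O)[c:2]1[cH:6][c:8](-c2ccccc2F)[n:1][s:5]1` gives S5, N1, C8, C6, C2 and back to S5. The acetyl group stands on C2, next to the sulfur. The fluorophenyl group stands on C8, next to N1. C6 keeps its hydrogen and lies between those two substituted carbons.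

A bond's progress is the share made of its change in Wiberg bond order from end to end of the path; the energies, electronic, in the gas phase, at B3LYP-D3(BJ)/def2-SVP, count from the complex of the two partners. 14.0 kcal/mol is the barrier, -71.2 kcal/mol the reaction energy. At the saddle point C8-C6 measures 2.23 Å (bond order 0.26) and S5-C2 measures 2.85 Å (bond order 0.17). There the two forming bonds have come 18% of their way on the mean; in its class, 205 steps computed alike, the median is 18% and eight of ten lie between 16% and 20%: this step lies inside that span. Of these steps the half with a reaction energy of -75.4 kcal/mol or under has its saddle points at a median of 17%, the other half at 19%: in this class the bonds have come less far at the saddle points of the more downhill steps; this step is of the less downhill half. Three classes computed alike, in the order of their median reaction energies, each with that median and with the median of how far the bonds have come at its saddle points: this step's class, 205 steps: -75.4 kcal/mol, 18%; a cycloreversion of a primary ozonide to a carbonyl oxide and a carbonyl compound, 32 steps: -10.1 kcal/mol, 54%; a [2+2] cycloreversion of a beta-lactam to an alkene and an isocyanate, 34 steps: +13.8 kcal/mol, 66%. Eight of ten or more of the steps of this step's class keep within 2 points of its median; allow for as much on a next step of the class; less far the more downhill that next step is. This step's reaction energy is better taken from ωB97M-V/def2-TZVP, which on the same geometries gives -80.1 kcal/mol. At ωB97M-V/def2-TZVP the median reaction energy for this step's class would be about -83 kcal/mol in place of -75.4 kcal/mol.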